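Look at the reacting atoms in `COc1cccc([C@H:9]([CH:3]=[CH2:1])[O:4][C:6](C(Cl)(Cl)Cl)=[NH:7])c1>>COc1cccc(/[CH:9]=[CH:3]\[CH2:1][NH:7][C:6](C(Cl)(Cl)Cl)=[O:4])c1` and you can read the groups straight off them. Start at C9. What does it carry? One hydrogen, the oxygen O4, the alkene carbon C3 and a benzene ring, and that ring has a methoxy group meta to the point where C9 is attached. Those are four different groups, and the reactant `[CH2:1]=[CH:3][C@H:9]([O:4][C:6](=[NH:7])C(Cl)(Cl)Cl)c1cccc(OC)c1` is drawn with one configuration at C9. Next to C9 stands C3, with one hydrogen and a double bond to C1. And C1? It is a methylene end with no substituent on it. O4 is also bonded to C6, which bears the trichloromethyl group and a double bond to N7, and N7 holds one hydrogen. Trace the reacting atoms and you get an open chain: N7, C6, O4, C9, C3, C1, with N7 and C1 at its two ends.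

As drawn, from left to right, this step is a [3,3]-sigmatropic rearrangement of an allylic imidate to an amide (the Overman type).

What has to change? Set that chain beside the product `COc1cccc(/[CH:9]=[CH:3]\[CH2:1][NH:7][C:6](=[O:4])C(Cl)(Cl)Cl)c1`. N7-C1 forms: this is the new bond between the nitrogen and the methylene end. O4-C9 breaks, and the oxygen parts from the carbon that bears the benzene ring. C6-O4 rises to a double bond, which gives the carbonyl group of the amide, and N7-C6 drops to a single bond. At the other end of the chain, C9-C3 rises to a double bond and C3-C1 drops to a single bond. That makes one bond formed, one broken and four that switch between single and double, all in the same step.

What do the reacting atoms carry in the product? C9 keeps its benzene ring and its hydrogen, now as an alkene carbon, and the stereocentre of the reactant is gone. C1 is a methylene group between C3 and N7. C6 bears the oxygen, the nitrogen and the trichloromethyl group. Does any hydrogen change its atom? None does: N7, C9, C3 and C1 each hold as many hydrogens in the product as in the reactant. The methoxy group stands untouched on both sides. At the saddle point the reacting atoms form a ring of six atoms, in a chair.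

Counted from the minimum at the reactant end of the path, the energies are electronic, at B3LYP-D3(BJ)/def2-SVP in the gas phase; how far a bond has come is measured by the share made of its change in Wiberg bond order from end to end of the path. 28.2 kcal/mol up to the saddle point, -22.3 kcal/mol from end to end of the path. At the saddle point N7-C1 measures 2.34 Å (bond order 0.22) and O4-C9 measures 2.03 Å (bond order 0.34). At the saddle point the two forming and breaking bonds have come 42% of their way on the mean; its class, 127 steps computed alike, has a median of 45%, with eight of ten from 41% to 47%: this step lies at the lower edge of that span, within a point of its end. Halved at the median of their reaction energies, -20.0 kcal/mol, these steps show a median of 44% at the saddle points of the more downhill half and of 46% in the other half: 2 points apart, the more downhill half the less far along, but step by step the tie is weak (a correlation of +0.46 between reaction energy and progress; under +0.50): in this class the two halves do not part clearly; this step is of the more downhill half. Beside two other classes computed alike, from the most downhill on, each with its median reaction energy and the median of how far the bonds have come at its saddle points: 656 steps of the kind a 1,3-dipolar cycloaddition of a sulfine (a thiocarbonyl oxide) to an alkyne: -56.8 kcal/mol, 30%; this step's own class, 127 steps: -20.0 kcal/mol, 45%; 167 steps of the kind a [2+2] cycloreversion of a beta-lactone to a ketene and a carbonyl compound: +25.3 kcal/mol, 62%. Over the steps of this step's class the bond in N7-C1's place is the further along at the saddle point in 0 of every 100, the one in O4-C9's place in 94; in 6 the two are level or no call can be made; in this step O4-C9 is the further along. In this step's class the bonds have come within 4 points of the class's median in eight of ten or more of the steps: so much to allow for on a next step of the class. With the geometries unchanged, a better level, ωB97M-V/def2-TZVP, gives this step a barrier of 35.7 kcal/mol and a reaction energy of -17.2 kcal/mol. At ωB97M-V/def2-TZVP the median reaction energy for this step's class would be about -17 kcal/mol in place of -20.0 kcal/mol. At ωB97M-V/def2-TZVP the median reaction energy for the 1,3-dipolar cycloaddition of a sulfine to an alkyne would be about -49 kcal/mol in place of -56.8 kcal/mol.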